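Let us start with what sits on the reacting atoms in `C/[N:8]=[N+:7](\C)[N-:9]c1ccccc1.FC(F)[C:3]#[CH:2]>>C[N:8]1[N:7](C)[N:9](c2ccccc2)[C:3](C(F)F)=[CH:2]1`. Methyl groups stand on N8 and N7, and a phenyl group stands on N9. N7 carries the formal positive charge and N9 the formal negative one. In the other molecule C3 bears the difluoromethyl group and C2 bears a hydrogen. Two new bonds form, N8-C2 and N9-C3. The product ring holds five atoms: N8, N7, N9, C3 and C2. The triple bond between C2 and C3 is drawn as a double bond in that ring, and the double bond between N7 and N8 as a single bond.

The step drawn here, read from left to right, is a 1,3-dipolar cycloaddition of an azimine to an alkyne.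

What would we say with no computer at hand? The forecaster reasoned that the azimine would be poorly stabilised and reactive. The difluoromethyl group should pull the empty pi orbital of the alkyne down toward the filled orbital of the dipole. Joining the phenyl-bearing N9 to the substituted C3 should cost something, and the alkyne would have to bend as the dipole pinches in. For the whole step, the forecaster expected the two new bonds to nitrogen to outweigh the lost alkyne pi bond and the lost delocalisation of the azimine. It expected lone pairs on neighbouring nitrogens in the product to repel and trim that gain.

Now we fix our terms: the level is ωB97M-V/def2-TZVP//B3LYP-D3(BJ)/def2-SVP in the gas phase and the energies are given in electronic energy, unless something else is named; a barrier is counted from the separated molecules. The calculation gives an 11.9 kcal/mol barrier in electronic energy above the separated molecules at ωB97M-V/def2-TZVP//B3LYP-D3(BJ)/def2-SVP in the gas phase. The blind forecast of 11.0 kcal/mol for the barrier in electronic energy above the separated molecules at ωB97M-V/def2-TZVP//B3LYP-D3(BJ)/def2-SVP in the gas phase lies 0.9 kcal/mol under the calculated value and counts as a hit.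

Where does the count begin? A second starting point carries a 19.5 kcal/mol barrier in electronic energy above the complex of the two partners at ωB97M-V/def2-TZVP//B3LYP-D3(BJ)/def2-SVP in the gas phase. We can ask the same question of the method that made the geometries. Counted from the complex of the two partners the barrier in electronic energy at B3LYP-D3(BJ)/def2-SVP in the gas phase is 9.9 kcal/mol higher than counted from the separated molecules. One caution: in a basis of this size each partner borrows the other's basis functions once the two are close, which lowers the complex and the transition state by a few kcal/mol against the separated molecules (basis-set superposition).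

Next we hold the geometries still and change the method. Side by side, the barrier in electronic energy above the separated molecules in the gas phase, always with the saddle point and the minima on both sides as optimised at B3LYP-D3(BJ)/def2-SVP, comes to 7.8 kcal/mol at B3LYP-D3(BJ)/def2-SVP, 16.3 kcal/mol at B3LYP/6-31G(d), 13.0 kcal/mol at M06-2X/def2-TZVP, 10.0 kcal/mol at ωB97X-D/def2-SVP and 11.9 kcal/mol at ωB97M-V/def2-TZVP. We take the shifts one at a time. To begin with, in electronic energy in the gas phase, the change from B3LYP-D3(BJ)/def2-SVP to B3LYP/6-31G(d)//B3LYP-D3(BJ)/def2-SVP raises the barrier, counted from the separated molecules, by 8.4 kcal/mol. Next, in electronic energy in the gas phase, the change from B3LYP-D3(BJ)/def2-SVP to M06-2X/def2-TZVP//B3LYP-D3(BJ)/def2-SVP raises the barrier, counted from the separated molecules, by 5.1 kcal/mol. Then, in electronic energy in the gas phase, the change from B3LYP-D3(BJ)/def2-SVP to ωB97X-D/def2-SVP//B3LYP-D3(BJ)/def2-SVP raises the barrier, counted from the separated molecules, by 2.1 kcal/mol.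

Now to where the step leads. The calculation finds a reaction energy of -46.9 kcal/mol in electronic energy between the minima at the two ends of the path at ωB97M-V/def2-TZVP//B3LYP-D3(BJ)/def2-SVP in the gas phase. We read off a reaction energy of -44.0 kcal/mol in electronic energy between the minima at the two ends of the path at B3LYP-D3(BJ)/def2-SVP in the gas phase. The step delivers a reaction energy of -60.2 kcal/mol in electronic energy between the separate, relaxed molecules of the two sides at ωB97M-V/def2-TZVP//B3LYP-D3(BJ)/def2-SVP in the gas phase. The blind forecast of -48.0 kcal/mol for the reaction energy in electronic energy between the separate, relaxed molecules of the two sides at ωB97M-V/def2-TZVP//B3LYP-D3(BJ)/def2-SVP in the gas phase lies 12.2 kcal/mol over the calculated value.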